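Two bonds to track in `C[C:4](C)([C:8]#[CH:1])[O:5][S@@:6](=O)C(F)(F)F>>C[C:4](C)=[C:8]=[CH:1][S:6](=O)(C(F)(F)F)=[O:5]`: C1-S6 has to be made and C4-O5 has to be broken. The step drawn here, read from left to right, is a [2,3] rearrangement of a propargyl sulfinate to an allenyl sulfone. Start with the reactant. C4 carries two methyl groups, the alkyne carbon C8 and the oxygen O5. C8 is triple-bonded to C1, the terminal alkyne carbon, which carries the one hydrogen of that unit. O5 links C4 to S6. S6 is drawn as a stereocentre and holds O5, a doubly bonded oxygen and a trifluoromethyl group. C1 and S6 have no bond between them in the reactant; the path from one to the other runs through C8, C4 and O5. At the saddle point, C1, C8, C4, O5 and S6 make up a ring of five atoms. In the product, C1-S6 is the new bond and C4-O5 is gone. O5-S6 rises to a double bond, so S6 is a sulfone sulfur bearing two doubly bonded oxygens, the trifluoromethyl group and C1. C8-C4 rises to a double bond, and C1-C8, a triple bond in the reactant, is now a double bond. C8 is the central carbon of an allene, with C4 bearing the two methyl groups at one end and C1 bearing hydrogen and S6 at the other. Barriers from the reactant at its lowest located minimum, in electronic energy, in the gas phase, on geometries optimised at B3LYP-D3(BJ)/def2-SVP. 29.1 kcal/mol at B3LYP-D3(BJ)/def2-SVP, 30.4 kcal/mol at ωB97M-V/def2-TZVP: this step's barrier moves by +1.3 kcal/mol between the two. Computed alike, 85 steps of its class show a median move of -4.6 kcal/mol; the middle eight tenths reach from -6.4 kcal/mol to +0.5 kcal/mol: this step lies over the upper end of that span. A median move of -4.6 kcal/mol is less than the scatter around it: the allowance counts for more than the median; take what B3LYP-D3(BJ)/def2-SVP gives for the barrier of a next step computed alike, add the class's median, and the result estimates the ωB97M-V/def2-TZVP barrier within an allowance of 5.1 kcal/mol: for eight of ten or more of the counted steps the allowance was enough. By themselves this step's two barriers differ by 1.3 kcal/mol; counting the median in, the sum is 24.5 kcal/mol, the distance 5.9 kcal/mol: outside the allowance; for this one step adding the median widens the miss. This step belongs to the 85 steps counted.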